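Exam question: follow the step `C/[N+:5]([O-:9])=[CH:8]/c1cccs1.C[CH:2]=[CH2:4]>>C[N:5]1[O:9][CH2:4][C@H:2](C)[C@H:8]1c1cccs1` from its reacting atoms along the path to its barrier and its reaction energy.

The ring in which the bonds change holds five atoms: C8, N5, O9, C4 and C2. Three of them come from `C/[N+:5]([O-:9])=[CH:8]/c1cccs1`, where N5 carries a methyl group and a formal positive charge, O9 carries a formal negative charge, and C8 carries one hydrogen and a thiophene ring and is joined to N5 by a double bond. The other two come from `C[CH:2]=[CH2:4]`, where C2 carries a methyl group and one hydrogen and C4 is the methylene end of the double bond. As drawn, from left to right, this step is a 1,3-dipolar cycloaddition of a nitrone to an alkene.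

Two bonds form: C8-C2 and O9-C4. C8-N5 drops to a single bond, and C2-C4 drops to a single bond. N5-O9 is drawn as a single bond on both sides of the reaction. The formal charges on N5 and O9 are gone in the drawn product `C[C@H:2]1[CH2:4][O:9][N:5](C)[C@@H:8]1c1cccs1`, where N5 bears its methyl group between O9 and C8, and C8 bears the thiophene ring next to C2, which keeps its methyl group. C2 and C8 are stereocentres in the product as drawn. The transition state in the calculation is endo, with the methyl group on C2 as the reference group.

Unless something else is named, an energy here is an electronic energy at B3LYP-D3(BJ)/def2-SVP in the gas phase and a barrier is counted from the complex of the two partners. Charges are IAO charges and bond orders are Wiberg bond orders in the IAO basis.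

The atoms to watch are C8 and C2, and O9 and C4: in the calculation, the point at 2% of the stretch of the path in which the bonds change has an electronic energy at B3LYP-D3(BJ)/def2-SVP in the gas phase of 7.5 kcal/mol above the complex of the two partners, with 2.68 Å for C8-C2 (bond order 0.05), 2.48 Å for O9-C4 (0.07).

Where does the transition state lie? The transition state lies at 51% of the stretch of the path in which the bonds change.

How high does it stand? The climb comes out as a barrier of 21.1 kcal/mol at B3LYP-D3(BJ)/def2-SVP in the gas phase, in electronic energy, above the complex of the two partners, with a barrier of 23.4 kcal/mol at ωB97M-V/def2-TZVP//B3LYP-D3(BJ)/def2-SVP in the gas phase, in electronic energy, above the complex of the two partners beside it.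

How far have the two forming bonds come at the transition state? At the transition state the two forming bonds stand, on average, at 44% of their change in bond order; under 40% counts as early and over 60% as late, so it is central; the per cent of the stretch measures something else, the place on the way. The path runs in one stage.

Turning to C8-C2 and O9-C4, the point at 51% of the stretch of the path in which the bonds change has an electronic energy at B3LYP-D3(BJ)/def2-SVP in the gas phase of 21.1 kcal/mol above the complex of the two partners, with 2.13 Å for C8-C2 (bond order 0.43), 2.03 Å for O9-C4 (0.42).

The point at 51% of that stretch is not the path's end: its energy stands 33.3 kcal/mol above the minimum at the product end of the path. The calculation gives a reaction energy of -12.2 kcal/mol at B3LYP-D3(BJ)/def2-SVP in the gas phase, in electronic energy, between the minima at the two ends of the path.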